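Let us put the step on the board and read it slowly: `CCC[C:8]1(CCC)[N:9]=[N:3][CH2:2][S:7]1>>CCC[C-:8](CCC)[S+:7]=[CH2:2].[N:9]#[N:3]`.

At first sight, the forecaster thought that the two ring carbons should differ sharply. Let us read the ring as drawn before we follow that thought. The ring of the reactant has five members. Going round it we meet C8, N9, N3, C2 and S7. C8 carries two propyl groups and is bonded to both N9 and S7. C2 is a methylene set between N3 and S7. N3 and N9 share a double bond.

As drawn, from left to right, this step is a loss of dinitrogen from a 2,5-dihydro-1,3,4-thiadiazole to a reactive thiocarbonyl ylide, which goes on to a thiirane in the Barton-Kellogg olefination.

On the right of the arrow, C2-N3 and N9-C8 are gone. N3-N9 rises to a triple bond, and C2-S7 rises to a double bond. S7 has a formal positive charge there, and C8 a formal negative one.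

Now back to the forecaster's thought. The forecaster reasoned that N9-C8 should be the weaker of the two bonds that break, with two propyl groups on its carbon. It argued that breaking this bond should pay because sulfur could stabilise the negative end of the ylide on C8. The forecaster judged that the unsubstituted C2 should have a stronger bond to N3, with less to gain from breaking. The forecaster expected N9-C8 to be considerably longer than C2-N3 at the transition state. For the energy, the forecaster reasoned that forming a very stable nitrogen molecule should give a strong driving force. The forecaster reasoned that rings of this kind should lose dinitrogen on gentle warming, and that this should guide the estimate of the barrier. The forecaster concluded that the transition state should be central, with both ring bonds partly broken and N3-N9 partly shortened.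

Now we turn to the calculation, and we take the energies to begin with.

Energies are given in electronic energy at ωB97M-V/def2-TZVP//B3LYP-D3(BJ)/def2-SVP in the gas phase, unless something else is named, and a barrier is counted from the reactant at its lowest located minimum.

Between the two sides of the arrow, the calculation places a reaction energy of 8.0 kcal/mol in electronic energy between the separate, relaxed molecules of the two sides at ωB97M-V/def2-TZVP//B3LYP-D3(BJ)/def2-SVP in the gas phase. For the passage over the saddle point, it gives a 33.1 kcal/mol barrier in electronic energy above the reactant at its lowest located minimum at ωB97M-V/def2-TZVP//B3LYP-D3(BJ)/def2-SVP in the gas phase. The blind forecast of 27.0 kcal/mol for the barrier in electronic energy above the reactant at its lowest located minimum at ωB97M-V/def2-TZVP//B3LYP-D3(BJ)/def2-SVP in the gas phase came out 6.1 kcal/mol too low.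

Let us draw the geometry next, one ring bond at a time. The optimised structures have a C2-N3 distance of 1.47 Å at the reactant end of the path and a C2-N3 distance of 2.01 Å at the transition state. The forecast of 1.95 Å for C2-N3 came out 0.06 Å too short, which counts as a hit.

On the propyl-bearing side of the ring, we find an N9-C8 distance of 1.48 Å at the reactant end of the path and an N9-C8 distance of 2.04 Å at the transition state. The forecast of 2.20 Å for N9-C8 came out 0.16 Å too long.

Distances are one language, and we want a second one for the bonding itself. The charges are IAO charges and the bond orders are of Wiberg's kind, in the IAO basis, at B3LYP-D3(BJ)/def2-SVP.

The two ring bonds that break show a bond order of 0.48 for C2-N3 at the transition state and a bond order of 0.44 for N9-C8. The nitrogen pair has a bond order of 2.47 for N3-N9. Around the sulfur we write down a bond order of 1.21 for C2-S7 and a bond order of 1.17 for C8-S7.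

Let us add the charges on the two carbons, each beside its value in the ring. For the methylene, the calculation has a charge of -0.26 e on C2 at the reactant end of the path and a charge of -0.42 e on C2 at the transition state. For the carbon with the propyl groups, we write a charge of 0.04 e on C8 at the reactant end of the path and a charge of -0.07 e on C8 at the transition state.

How far along the path does the saddle point stand? C2-N3 has covered 53% of the way to its product bond order, and N9-C8 has covered 56% of the way to its product bond order. On average the two breaking bonds stand at 54% of their change in bond order. At the transition state, N9-C8 and C2-N3 are about equally far along. The blind forecast that the transition state would be central holds: this is a central transition state.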